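We stand at the reactant end of the path with two molecules on the board, and we write the whole step out with its labels: `C[C:6](C#N)=[CH2:3].FC(F)(F)[C:9](=[O:1])[O:5][OH:4]>>C[C@@:6]1(C#N)[CH2:3][O:4]1.FC(F)(F)[C:9]([OH:1])=[O:5]`. As drawn, from left to right, this step is an epoxidation of an alkene by a peracid (the Prilezhaev reaction).

Let us read the left side slowly. In `[CH2:3]=[C:6](C)C#N` the carbon C6 carries a methyl group and a cyano group, and a double bond ties it to the methylene carbon C3. In `[O:1]=[C:9]([O:5][OH:4])C(F)(F)F` the carbon C9 carries a trifluoromethyl group, a double bond to O1 and a single bond to O5; O5 is bonded to O4, and O4 carries the hydrogen H4. Now the right side. In `C[C@@]1(C#N)CO1` the methyl and cyano groups are still in place on their carbon, and a three-membered ring of two carbons and one oxygen has closed. In `O=C(O)C(F)(F)F` the trifluoromethyl group stands where it stood, and its neighbouring carbon bears one double-bonded oxygen and one hydroxyl group.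

Comparing the two sides atom by atom, we see which bonds are at stake. O4 leaves its old neighbours: O4-O5 breaks and O4-H4 breaks. O4 gains new ones: C3-O4 forms and C6-O4 forms. H4 ends up on O1, so H4-O1 forms. That makes three bonds that form and two that break. The drawing shifts elsewhere as well: C3-C6 drops to a single bond, C9-O1 drops to a single bond, and O5-C9 rises to a double bond.

We need two conventions for the path. By bond order is meant the Wiberg bond order in the IAO basis. What follows is electronic energy at B3LYP-D3(BJ)/def2-SVP in the gas phase wherever nothing else is named, with each barrier counted from the complex of the two partners.

Our eye goes to O4 and to C3, C6, H4 and O5. In the calculation, at 4% of the stretch of the path in which the bonds change the electronic energy at B3LYP-D3(BJ)/def2-SVP in the gas phase is 11.6 kcal/mol above the complex of the two partners, with C3-O4 at 2.28 Å (bond order 0.08), C6-O4 at 2.52 Å (0.05), H4-O1 at 1.77 Å (0.09), O4-H4 at 0.99 Å (0.76), O4-O5 at 1.51 Å (0.88).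

Where does the transition state lie? The transition state lies at 34% of the stretch of the path in which the bonds change, and judged by how far the bond changes have come, the transition state is early.

How high is the climb to it? The climb comes out as a 19.3 kcal/mol barrier in electronic energy above the complex of the two partners at B3LYP-D3(BJ)/def2-SVP in the gas phase. Beside it stands a 29.4 kcal/mol barrier in electronic energy above the complex of the two partners at ωB97M-V/def2-TZVP//B3LYP-D3(BJ)/def2-SVP in the gas phase.

Which of the two new bonds at O4 has come further at that saddle point? C3-O4 is further along than C6-O4 at the transition state. And where does O4-O5 stand beside C3-O4? O4-O5 and C3-O4 are about equally far along at the transition state. How does O4-H4 compare with C3-O4 there? At the transition state, O4-H4 is less advanced than C3-O4.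

Do the bonds change together or one after the other? Along the path C3-O4 changes before C6-O4, and along the path O4-O5 changes before O4-H4. Along the path O4-H4 and H4-O1 change together. Along the path the bonds change in one stage.

We return to O4, O1 and H4. In the computed path, at 74% of the stretch of the path in which the bonds change the electronic energy at B3LYP-D3(BJ)/def2-SVP in the gas phase is 3.6 kcal/mol above the complex of the two partners, with C3-O4 at 1.47 Å (bond order 0.88), C6-O4 at 1.94 Å (0.45), H4-O1 at 1.57 Å (0.24), O4-H4 at 1.08 Å (0.61), O4-O5 at 2.20 Å (0.12).

The point at 74% of that stretch is not the path's end: its energy stands 57.6 kcal/mol above the minimum at the product end of the path. The step carries a -54.0 kcal/mol reaction energy in electronic energy between the minima at the two ends of the path at B3LYP-D3(BJ)/def2-SVP in the gas phase.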